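Read from the structures as drawn, `COC(=O)c1ccc([C@@:6]2(C)[CH:3]=[CH:5][O:7]2)cc1>>COC(=O)c1ccc(/[C:6](C)=[CH:3]\[CH:5]=[O:7])cc1`, the reacting atoms carry a methyl group and a benzene ring on C6, and one hydrogen each on C3 and C5. As drawn, from left to right, this step is a four-electron ring opening of a 2H-oxete. The benzene ring bears a methyl ester group in the position para to C6, and this ester group lies outside every bond that changes in the step. C6 is a quaternary carbon and the one stereocentre of the reactant: its four neighbours are the methyl carbon, the ipso carbon of the benzene ring, C3 and O7. The reactant holds a four-membered ring of three carbons and one oxygen, with a carbon-carbon double bond inside it. That double bond is C5-C3, and O7 links C5 to the saturated carbon C6. Between the two drawn structures, O7-C6 breaks, and the ring opens. O7-C5 rises to a double bond, C3-C6 rises to a double bond, and C5-C3 drops to a single bond. Hydrogen stays where it is drawn: C3 and C5 each keep theirs. The product is an open chain in which C5 is an aldehyde carbon with O7 as its carbonyl oxygen, and C6 is an alkene carbon bearing the methyl group and the benzene ring. Its new C3-C6 double bond has a defined geometry as drawn, with the benzene ring and C5 on the same side and the methyl group on the other, and C6 has ceased to be a stereocentre. Barriers from the reactant at its lowest located minimum, in electronic energy, in the gas phase, on geometries optimised at B3LYP-D3(BJ)/def2-SVP. At B3LYP/def2-SVP this step's barrier is 22.8 kcal/mol, at B3LYP-D3(BJ)/def2-SVP 21.9 kcal/mol: a move by -0.9 kcal/mol. Of its class 206 steps are computed alike: for them that move has a median of -0.5 kcal/mol, and eight of ten lie between -0.9 kcal/mol and 0.0 kcal/mol: this step lies at the lower edge of that span. A small median move, -0.5 kcal/mol: on a next step of this class computed alike allow for 0.5 kcal/mol around the barrier at B3LYP/def2-SVP with the median added: so near the sum came to the barrier at B3LYP-D3(BJ)/def2-SVP in eight of ten or more of these steps. For this step too the sum came within the allowance: 22.3 kcal/mol, 0.4 kcal/mol from its barrier at B3LYP-D3(BJ)/def2-SVP.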